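Notes to self, starting with the groups at the reacting atoms, straight off the drawing: `C[N+:6](=[CH2:5])[N-:3]C(=O)c1ccccc1.CS[C:7]#[CH:1]>>CS[C:7]1=[CH:1][N:3](C(=O)c2ccccc2)[N:6](C)[CH2:5]1`. The step drawn here, read from left to right, is a 1,3-dipolar cycloaddition of an azomethine imine to an alkyne. In `[CH2:5]=[N+:6](C)[N-:3]C(=O)c1ccccc1` the atoms run C5, N6, N3 along a chain. C5 is a methylene end, with two hydrogens on it and a double bond to N6. N6 carries the formal plus charge and a methyl group. N3 carries the formal minus charge and a benzoyl group, whose carbonyl carbon is bonded directly to N3 and to a phenyl ring. In `[CH:1]#[C:7]SC`, C1 is the terminal carbon, with one hydrogen on it, and C7 carries a sulfur that bears a methyl group. C1 and C7 are joined by the triple bond. Two bonds form. C5-C7 joins the methylene end to the sulfur-bearing alkyne carbon. N3-C1 joins the benzoyl-bearing nitrogen to the hydrogen-bearing alkyne carbon. C5-N6 drops to a single bond. C7-C1, triple in the alkyne, is drawn as a double bond in `CS[C:7]1=[CH:1][N:3](C(=O)c2ccccc2)[N:6](C)[CH2:5]1`. That product has a five-membered ring made up of C5, C7, C1, N3 and N6, and the two formal charges of the reactant are gone: N3 and N6 are both neutral as drawn. The geometries are those optimised in the gas phase, and a solvent model enters by single-point energies on them; the level is B3LYP-D3(BJ)/def2-SVP throughout, and the kind of energy is electronic; each barrier stands above the separated molecules. This step's barrier stands at 4.9 kcal/mol in the gas phase and at 8.5 kcal/mol in a conductor-like polarizable continuum model of acetonitrile, a shift of +3.6 kcal/mol with the change of medium. With 187 steps of this class counted, eight of ten shifts lie from +1.7 kcal/mol to +5.7 kcal/mol, around a median of +3.1 kcal/mol; this step is one of the counted; it lies within that span. When a further step of the class is taken up, the class's rule gives that step's barrier in the conductor-like model of acetonitrile as the one in the gas phase plus 3.1 kcal/mol, plus or minus 2.6 kcal/mol, the farthest that the span runs from its median; the margin speaks of the shift alone and leaves open whether the continuum model is right; more than half of the median shift is margin here (2.6 kcal/mol of 3.1 kcal/mol): the direction carries to a further step, the size much less so. For the step at hand, 4.9 kcal/mol plus 3.1 kcal/mol gives 8.0 kcal/mol, and the calculation in the conductor-like model of acetonitrile has 8.5 kcal/mol; the two lie 0.5 kcal/mol apart, inside the margin; the barrier in the gas phase, left as it is, lies 3.6 kcal/mol from the value computed in the conductor-like model of acetonitrile.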